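The dimethoxymethyl member: `COC(OC)[C:1]([S:5][CH2:7][CH:3]=[CH2:4])=[CH2:2]>>COC(OC)[C:1](=[S:5])[CH2:2][CH2:4][CH:3]=[CH2:7]`. The tert-butyl member: `CC(C)(C)[C:1]([S:5][CH2:7][CH:3]=[CH2:4])=[CH2:2]>>CC(C)(C)[C:1](=[S:5])[CH2:2][CH2:4][CH:3]=[CH2:7]`. Taken from left to right as drawn, the one reaction is a Claisen-type [3,3]-sigmatropic rearrangement of an allyl vinyl or allyl aryl ether, sulfide or amine and so is the other.

The single change between the two structures is the group on C1: in the dimethoxymethyl member it is a carbon bearing one hydrogen and two methoxy groups, and in the tert-butyl member a carbon bearing three methyl groups. The left-hand side of each reaction is a sulfide. There S5 links C1 to C7; C1 has a double bond to the methylene end C2, and C7 is the methylene carbon of an allyl chain whose double bond joins C3 and C4. The right-hand side of each reaction is a thioketone, with a double bond between C1 and S5. Its carbon chain leads from C1 through C2, C4 and C3 and ends at C7, with a terminal double bond between C3 and C7. The right-hand side has the new bond C2-C4, and S5-C7 is gone. C1-S5 and C7-C3 each rise to a double bond, while C2-C1 and C3-C4 each drop to a single bond. On both sides of both reactions, the changed group is attached directly to C1, an atom whose bonds change.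

The four numbers rest on the structures optimised at B3LYP-D3(BJ)/def2-SVP, on which the harmonic frequencies are computed at the same level; the level B3LYP-D3(BJ)/def2-SVP and the gas phase are common to the four reaction energies; right-hand side less left-hand side, taken between the reactant and the product, each at its lowest located minimum: that is either member's reaction energy; a difference of 1.0 kcal/mol or less is too close to call; above that, the lower reaction energy is the more negative or less positive one; free energy is meant at 298.15 K, with each molecule as an ideal gas at 1 atm. In electronic energy the dimethoxymethyl member shows a reaction energy of -4.5 kcal/mol, the tert-butyl member one of -6.1 kcal/mol: a difference of 1.6 kcal/mol, and the tert-butyl member lies lower. Taken in free energy, the reaction energy is -3.7 kcal/mol in the dimethoxymethyl member's case and -4.7 kcal/mol in the tert-butyl member's: a difference of 1.0 kcal/mol, too close to call. Subtracting the dimethoxymethyl member's reaction energy from the tert-butyl member's gives the energy of a formal exchange: the tert-butyl member's reaction forwards, the dimethoxymethyl member's backwards. The shifts from electronic energy to free energy are +0.8 kcal/mol (the dimethoxymethyl member) and +1.4 kcal/mol (the tert-butyl member); with its sign, the difference is -1.6 kcal/mol before and -1.0 kcal/mol after the change, 0.6 kcal/mol apart. For this class the count runs over 1,477 pairs, which draw on 1,515 reactions: this change of the kind of energy shifts a reaction energy by 0.7 kcal/mol and the difference within a pair by 0.6 kcal/mol, median sizes; in eight pairs out of ten the difference changes by at most 1.2 kcal/mol; a lower member can be named in electronic energy in 1,083 pairs: in free energy the same member is lower in 939, the other in none, and the call is too close in 144; this pair was itself counted. Given a further pair from this class, the difference in electronic energy serves as the estimate in free energy, to within 1.2 kcal/mol eight times out of ten; the ranking is kept in 939 of 1,083 ranked pairs; one reaction energy alone shifts by 0.7 kcal/mol in the median, more than the 0.6 kcal/mol of a difference but short of double; the 1.2 kcal/mol reflects how the differences scatter, not how accurate the harmonic treatment is. In this pair the difference changes by 0.6 kcal/mol, within the rule's 1.2 kcal/mol; in electronic energy the lower reaction energy belongs to the tert-butyl member; in free energy the call is too close.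

How often such an estimate holds was counted on some computed cases of the class; for further cases it may hold less often.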